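`C/[N+:6]([CH2-:1])=[CH:7]/c1ccccc1.Cl[C:4]#[CH:3]`

Bonds to track by label, C7-C4 and C1-C3, in the step as drawn: `C/[N+:6]([CH2-:1])=[CH:7]/c1ccccc1.Cl[C:4]#[CH:3]>>C[N:6]1[CH2:1][CH:3]=[C:4](Cl)[C@H:7]1c1ccccc1`. As drawn, from left to right, this step is a 1,3-dipolar cycloaddition of an azomethine ylide to an alkyne.

Left side, for later me: the ylide is `C/[N+:6]([CH2-:1])=[CH:7]/c1ccccc1`. Its three-atom stretch runs C1, N6, C7. C1 is a methylene end with the formal negative charge, N6 has the formal positive charge and a methyl group, and C7 is double-bonded to N6 and carries a phenyl group. The other reactant is chloroacetylene, `Cl[C:4]#[CH:3]`, with a triple bond between C4 and C3; C4 carries the chlorine and C3 a hydrogen.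

Right side: one neutral molecule, `C[N:6]1[CH2:1][CH:3]=[C:4](Cl)[C@H:7]1c1ccccc1`, built on a five-membered ring with one nitrogen. New here is C7-C4, which joins the phenyl-bearing carbon to the chlorine-bearing one, and C1-C3, which joins the methylene end to the hydrogen-bearing alkyne carbon. As drawn, nothing breaks outright. C7-N6 drops to a single bond. C4-C3 is drawn triple on the left and double on the right. Both formal charges are gone, and C7 is a stereocentre with a defined configuration in the product as drawn.

Everything here is at B3LYP-D3(BJ)/def2-SVP in the gas phase, the geometries and harmonic frequencies too; a reaction energy here is the product side's energy less the reactant side's, taken between the separate, relaxed molecules of the two sides; throughout this class two molecules become one. For this step the calculation gives a reaction energy of -89.4 kcal/mol in electronic energy and of -84.9 kcal/mol with zero-point energy: its correction is +4.5 kcal/mol. The correction is a change in zero-point energy, the energy that every vibration keeps even at absolute zero: one molecule made from two has more vibrations than the two had together. Taking every class together, over 22,029 computed steps in which two molecules become one, none larger than 28 non-hydrogen atoms, the median correction is +4.5 kcal/mol, four in five from +3.4 kcal/mol to +5.6 kcal/mol; for a step whose class is not counted, that gives: electronic reaction energy plus 4.5 kcal/mol, margin 1.1 kcal/mol. That margin comes from the classes counted, most of them cycloadditions, and holds less often outside them. In this one class 482 steps are counted: median correction +4.8 kcal/mol, four fifths of them between +4.2 kcal/mol and +5.8 kcal/mol; this step lies inside that range. With the class known, add 4.8 kcal/mol to a further step's electronic reaction energy to get the one with zero-point energy, with a margin of 1.0 kcal/mol (how far that range reaches from its median); the margins told here describe the correction's spread, not the reaction energy's accuracy. For this step the coarser estimate, -84.9 kcal/mol, meets the computed value to the tenth. By the class's median, -89.4 kcal/mol plus 4.8 kcal/mol, the estimate for this step is -84.6 kcal/mol: a gap of 0.3 kcal/mol to the computed -84.9 kcal/mol, inside the class's margin of 1.0 kcal/mol; of the two the rule by the count of molecules lands nearer.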